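A: The bonds to be made and broken, in `CC(=O)O[C@@H:6]1[C:5](=O)[CH:9]=[C:1]1Cl>>CC(=O)O/[CH:6]=[C:1](/Cl)[CH:9]=[C:5]=O`: C5-C6 breaks, and no bond forms between atoms that were unconnected.

B: That leaves the bonds that stay in place. What happens to them?

A: C5-C9 rises to a double bond, C1-C6 rises to a double bond, and C9-C1 drops to a single bond. C6, C5, C9 and C1 make up a four-membered ring as drawn, and the break at C5-C6 opens it. The acetoxy group stays on C6 and the chlorine stays on C1.

B: So what class of step is this?

A: As drawn, from left to right, this step is an electrocyclic ring opening of a cyclobutenone to a vinylketene.

B: Where were the structures found?

A: The saddle point and the minima on both sides were optimised at B3LYP-D3(BJ)/def2-SVP. Every other level here is a single point on those geometries.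

B: Then two questions are open. How high is the saddle point, and where does the product lie against the reactant? And how far does each number differ from level to level?

A: Barriers are counted from the reactant at its lowest located minimum; unless something else is named they are given in electronic energy, in the gas phase, at B3LYP-D3(BJ)/def2-SVP. The calculation gives a barrier of 30.1 kcal/mol in electronic energy above the reactant at its lowest located minimum at B3LYP-D3(BJ)/def2-SVP in the gas phase. The step comes with a reaction energy in electronic energy between the separate, relaxed molecules of the two sides at B3LYP-D3(BJ)/def2-SVP in the gas phase that comes to -5.9 kcal/mol.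

B: What does the dispersion term do to that barrier?

A: At B3LYP-D3(BJ)/def2-SVP, in electronic energy, the D3(BJ) dispersion term moves the barrier, counted from the reactant at its lowest located minimum, by 0.3 kcal/mol, which counts as about the same.

B: Now take that term away and keep the basis set. What comes out at B3LYP/def2-SVP?

A: On those geometries there is a barrier of 30.4 kcal/mol in electronic energy above the reactant at its lowest located minimum at B3LYP/def2-SVP//B3LYP-D3(BJ)/def2-SVP in the gas phase. For the two sides there is a reaction energy in electronic energy between the separate, relaxed molecules of the two sides at B3LYP/def2-SVP//B3LYP-D3(BJ)/def2-SVP in the gas phase that comes to -6.0 kcal/mol.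

B: And with the other basis set, at B3LYP/6-31G(d)?

A: Here, on the same geometries, comes a barrier of 30.7 kcal/mol in electronic energy above the reactant at its lowest located minimum at B3LYP/6-31G(d)//B3LYP-D3(BJ)/def2-SVP in the gas phase. The two sides come with a reaction energy in electronic energy between the separate, relaxed molecules of the two sides at B3LYP/6-31G(d)//B3LYP-D3(BJ)/def2-SVP in the gas phase that comes to -3.6 kcal/mol.

B: What is the shift against the level of the geometry?

A: Going from B3LYP-D3(BJ)/def2-SVP to B3LYP/6-31G(d)//B3LYP-D3(BJ)/def2-SVP, in electronic energy in the gas phase, moves the barrier, counted from the reactant at its lowest located minimum, by 0.6 kcal/mol, which counts as about the same.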